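Two lines go on the board today, and you will read them with me: the first reaction is `[H]/N=[CH:6]/[C:8](C)=[C:2](/N)[N:11](N)N>>C[C:8]#[C:2]N.[H]/N=[CH:6]/[N:11](N)N`, and the second reaction is `C[CH2:3][NH:7][CH:4](O)[CH3:13]>>C/[CH:3]=[NH+:7]/[CH-:4]O.[CH4:13]`.

Keep your eyes on the top line. What goes in? One open-chain molecule, and you can walk along it atom by atom. Start at the imine nitrogen, which carries a hydrogen. Its double bond runs to C6, a carbon with one hydrogen of its own. C6 is bonded to C8, and C8 bears a methyl group. A carbon-carbon double bond joins C8 to C2. C2 bears two nitrogens: an amino group and N11. N11 in turn carries two amino groups of its own, which gives you three nitrogens in a row with N11 in the middle. Count the heavy atoms if you like: four carbons and five nitrogens, in an open chain with no ring anywhere.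

Now cross the arrow. One molecule has become two. One product has a carbon-carbon triple bond between C8 and C2, with the methyl group on C8 and the amino group on C2. The other product has the imine unit again, and C6 now carries N11 with both of its amino groups. Compare the two sides and the changes write themselves. N11-C6 forms, C8-C6 breaks and N11-C2 breaks. That makes one bond formed and two broken. The bond C2-C8, double on the left, rises to a triple bond on the right. At the transition state the reacting atoms form a ring of four atoms: C2, C8, C6 and N11. Trace the ring with your finger and you see N11 change partners, from C2 over to C6, and the imine unit part from C8. At the end there are two things that the start lacked: the triple bond and the link from C6 to N11. Every hydrogen on the drawing stays on the atom that held it. The methyl group stays on C8, and the two amino groups stay on N11.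

The level is ωB97M-V/def2-TZVP on geometries from B3LYP-D3(BJ)/def2-SVP in the gas phase throughout; each barrier is counted from the minimum at the reactant end of the path. A frequency calculation at B3LYP-D3(BJ)/def2-SVP gives the zero-point and thermal terms; the temperature is 298.15 K. From electronic energy to free energy, the first reaction's barrier in kcal/mol reads 85.8 (electronic energy), 82.2 (zero-point energy added), 82.6 (enthalpy), 81.7 (free energy, harmonic, 1 atm), 81.8 (free energy, low modes after Grimme, 1 M).

Now the lower line, the second reaction, and again one open-chain molecule goes in. Its middle is the nitrogen N7, which carries one hydrogen. On one side N7 holds an ethyl group, whose methylene carbon C3 carries, among its two hydrogens, the hydrogen H3. On the other side N7 holds C4. C4 bears a hydroxyl group, one hydrogen and the methyl carbon C13. Every link in that chain is a single bond, and there is no formal charge anywhere. Across the arrow you find methane, built from C13 and H3, and a partner holding all the other atoms. So C13-H3 forms, C4-C13 breaks and C3-H3 breaks. The bond C3-N7, single on the left, rises to a double bond on the right. In the partner N7 bears a formal plus charge and C4 a formal minus charge, with the hydroxyl group on C4 and the methyl group of the old ethyl unit on C3. At the transition state the reacting atoms form a ring of five atoms: C3, H3, C13, C4 and N7. Trace this ring too, and you see H3 travel from C3 over to C13. The hydroxyl group stays on C4, and N7 keeps its one hydrogen.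

For the second reaction, in kcal/mol: 90.6 in electronic energy, 83.9 with zero-point energy, 84.7 as an enthalpy, 82.7 as a free energy (harmonic, 1 atm), 83.1 as a free energy (low modes after Grimme, 1 M).

With both drawings in view, in the second reaction a hydrogen is among the atoms whose bonds form or break, in the first reaction none is; both start from one molecule and end as more than one; the two are paired because their electronic barriers lie within 5.0 kcal/mol, their heavy atoms within three, they share no molecule and are not of one class.

Read on across the drawings, and you find plenty that sets them apart. The first molecule has five nitrogens and neither oxygen nor hydroxyl group; the second has one nitrogen, one oxygen and a hydroxyl group. The first reaction starts from two double bonds; the second starts from single bonds alone. At the transition state of the first reaction a nitrogen crosses a ring of four atoms; at the transition state of the second a hydrogen crosses a ring of five atoms. The products on the top line carry no formal charges, and the partner on the lower line carries two. There are likenesses too. Each reaction forms one bond and breaks two, and in each a carbon-carbon bond is among the two that break. Each leaves a multiple bond that the reactant lacked, a triple bond between carbons on the top line, a double bond between carbon and nitrogen on the lower line. One molecule stands on the left of each arrow.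

Moving the standard state from 1 atm to 1 M leaves both free-energy barriers as they are: in each reaction one species goes in and one saddle point comes out. The low modes' treatment after Grimme moves the first reaction's barrier by about +0.1 and the second's by about +0.3 kcal/mol in the last step, apart from the standard state.

The second reaction's barrier is the higher in both: by 4.8 kcal/mol in electronic energy and by 1.3 kcal/mol in free energy (low modes after Grimme, 1 M), a gap narrower by 3.5 kcal/mol. Zero-point energy changes the first reaction's barrier less the second's by +3.1, the step to enthalpy by -0.4, the step to free energy by +1.1 and the last step by -0.3 kcal/mol: +3.5 kcal/mol in all, from -4.8 kcal/mol in electronic energy to -1.3 kcal/mol in free energy (low modes after Grimme, 1 M); a plus raises the first reaction's barrier against the second's. Of the four steps zero-point energy moves the gap most; that step leads in 81 of every 100 pairs of this kind (a hydrogen at the changing bonds in one reaction alone; both from one molecule to more than one) drawn as this one is, computed alike, in which one step leads at all. Adding zero-point energy moves the second reaction's barrier by -6.7 and the first reaction's by -3.6 kcal/mol: the second reaction's step is the lower by 3.1 kcal/mol.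

C3-H3 sits on the ethyl group, at the carbon joined to N7. In the optimised structures, the first reaction has eleven modes above 2,500 cm-1 in the reactant and eleven at the saddle point; the second has eleven and ten; in both the first count equals the number of bonds to hydrogen atoms; in the second reaction one bond to hydrogen breaks, C3-H3, and one such mode is missing at the saddle point; in the first reaction none breaks and none is missing. For bonds to hydrogen and for everything else, of the two zero-point steps the modes above 2,500 cm-1 give +0.1 in the first reaction and -4.2 kcal/mol in the second, 4.3 kcal/mol apart, the lower in the second reaction; all other modes together give -3.7 in the first and -2.5 kcal/mol in the second. In our pair of drawings, the zero-point step is the lower where a hydrogen is among the atoms whose bonds form or break, as in 82 of 100 pairs of this kind; here every pair of the kind is counted, whichever step leads, and only the two zero-point steps are compared. The modes above 2,500 cm-1 are the stretches of the bonds to hydrogen; in the second reaction the hydrogen whose bond breaks has no such stretch at the saddle point, and that stretch's zero-point energy comes off the barrier; the modes above 2,500 cm-1 put 4.3 kcal/mol between the two zero-point steps, and all other modes together take back 1.2 kcal/mol of it.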